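`CS(=O)(=O)[N:3]=[N+:9]=[N-:4].CS[C:1]#[CH:7]`

Read off the drawn structures, the azide `CS(=O)(=O)[N:3]=[N+:9]=[N-:4]` carries a sulfonyl group on N3 and ends in N4. The alkyne partner has a hydrogen on C7 and the varied group on C1: a methylthio group in `C#CSC`, a dimethoxyboryl group in `C#CB(OC)OC`. The methylthio member is drawn as `CS(=O)(=O)[N:3]=[N+:9]=[N-:4].CS[C:1]#[CH:7]>>CS[c:1]1[n:4][n:9][n:3](S(C)(=O)=O)[cH:7]1`, and the dimethoxyboryl member as `CS(=O)(=O)[N:3]=[N+:9]=[N-:4].COB(OC)[C:1]#[CH:7]>>COB(OC)[c:1]1[n:4][n:9][n:3](S(C)(=O)=O)[cH:7]1`. In each, N3-C7 forms and N4-C1 forms, closing a triazole ring. The azide, the hydrogen on C7 and the sulfonyl group on N3 are the same in both. The change therefore sits directly on an atom that gains a bond.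

From these structures the forecaster reasoned that the sulfonyl group would make the azide an electron-poor dipole. It reasoned that sulfur should donate its lone pair into the triple bond and leave C1 less willing to accept a bond from the nitrogen end. The forecaster expected the empty p orbital on boron to make the boryl alkyne a good partner with C1 able to carry negative charge. The forecaster concluded that the dimethoxyboryl member should have the lower barrier and guessed a definite gap between the two barriers.

What follows is electronic energy at ωB97M-V/def2-TZVP on geometries from B3LYP-D3(BJ)/def2-SVP in the gas phase, with each barrier counted from the separated molecules, wherever nothing else is named. As to which member comes to which barrier, the blind forecast that the dimethoxyboryl member would have the lower barrier holds: the barrier in electronic energy above the separated molecules at ωB97M-V/def2-TZVP//B3LYP-D3(BJ)/def2-SVP in the gas phase for the dimethoxyboryl member, 17.4 kcal/mol, is lower than that for the methylthio member, 18.8 kcal/mol. On the size of the separation, the blind forecast of 3.0 kcal/mol for the gap by which the dimethoxyboryl member would lie below the other, both barriers taken in electronic energy above the separated molecules at ωB97M-V/def2-TZVP//B3LYP-D3(BJ)/def2-SVP in the gas phase, came out 1.6 kcal/mol too large, which counts as a hit. In the calculation, the barrier in electronic energy above the separated molecules at ωB97M-V/def2-TZVP//B3LYP-D3(BJ)/def2-SVP in the gas phase of the methylthio member lies 1.4 kcal/mol above that of the dimethoxyboryl member. For the geometries themselves, the barrier in electronic energy above the separated molecules at B3LYP-D3(BJ)/def2-SVP in the gas phase for the dimethoxyboryl member, 11.2 kcal/mol, is lower than that for the methylthio member, 12.9 kcal/mol.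

The transition states come next. Bond orders are Wiberg bond orders in the IAO basis and charges are IAO charges, at B3LYP-D3(BJ)/def2-SVP. The varied group stands on C1. The bond to ask about next is N4-C1, with N3-C7 as its partner. N3-C7 and N4-C1 are about equally far along at the transition state of the methylthio member, and N3-C7 and N4-C1 are about equally far along at the transition state of the dimethoxyboryl member. The transition state is early in both members. Across the reacting atoms, the two members are about the same in the mean share of their change in bond order that the two forming bonds have made, the charge on N3, the charge on N4 and the synchronicity, all at the transition state. At the end of the step stand the two triazoles, and the reaction energy in electronic energy between the separate, relaxed molecules of the two sides at ωB97M-V/def2-TZVP//B3LYP-D3(BJ)/def2-SVP in the gas phase for the dimethoxyboryl member, -63.6 kcal/mol, is higher than that for the methylthio member, -65.1 kcal/mol.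

The alkyne carbons remain to be examined. At the atom bearing the varied group, the charge on C1 at the transition state of the dimethoxyboryl member, -0.17 e, is more positive than that at the transition state of the methylthio member, -0.22 e. At the alkyne carbon that carries hydrogen, the charge on C7 at the transition state of the dimethoxyboryl member, -0.14 e, is more positive than that at the transition state of the methylthio member, -0.20 e.

Does the charge on C7 go along with the barrier here?

In this pair the lower barrier in electronic energy above the separated molecules at ωB97M-V/def2-TZVP//B3LYP-D3(BJ)/def2-SVP in the gas phase goes with the less negative charge on C7 at the transition state.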